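What sits on and next to the labelled atoms in `C[Si](C)(C)C/C=[C:1]1\[CH2:2][C:7](=O)[O:6]1>>C[Si](C)(C)CC=[C:1]=[CH2:2].O=[C:7]=[O:6]`?

As drawn, from left to right, this step is a loss of carbon dioxide from a 4-alkylidene beta-lactone to an allene.

What does the reactant carry at those atoms? It holds a four-membered ring of three carbons and one oxygen. C1 is bound to the ring oxygen O6 and to the ring methylene C2, and it has an exocyclic double bond to a carbon with one hydrogen. That carbon bears a methylene group, which carries the trimethylsilyl group. C2 has two hydrogens and links C1 to C7. C7 is the carbonyl carbon, bound to O6 in the ring.

Which bonds break? C2-C7 and O6-C1 break, and these two ring bonds share no atom.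

What becomes of the other two ring bonds? C2-C1 rises to a double bond, which makes C1 the central carbon of the allene `[CH2:2]=[C:1]=CC[Si](C)(C)C` and C2 its terminal methylene. C7-O6 rises to a double bond in `O=[C:7]=[O:6]`, where C7 is the central carbon. The carbonyl oxygen on C7 is the other oxygen of that molecule.

Barriers are heights above the reactant at its lowest located minimum; every barrier here is an electronic energy at B3LYP-D3(BJ)/def2-SVP; the structures are the gas-phase ones throughout, and a solvent model is laid on them in single-point calculations.

For this step the calculation gives a barrier of 46.5 kcal/mol in the gas phase and of 44.7 kcal/mol in a conductor-like polarizable continuum model of toluene; that makes a shift of -1.8 kcal/mol.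

Across the 60 steps counted in this class, the median shift of the barrier is -1.1 kcal/mol; eight of ten lie between -1.9 kcal/mol and -0.2 kcal/mol; this step is one of the counted; it lies within that span.

When a further step of the class is taken up, take 1.1 kcal/mol off its barrier in the gas phase to estimate the one in the conductor-like model of toluene, in most cases within 0.9 kcal/mol, the span's greatest distance from the median; such a margin leaves the continuum model's own error aside; with 0.9 kcal/mol of margin on 1.1 kcal/mol, eight cases of ten share the sign of the shift, while its size runs from -1.9 kcal/mol to -0.2 kcal/mol.

On the present step 46.5 kcal/mol less 1.1 kcal/mol comes out at 45.4 kcal/mol; in the conductor-like model of toluene the calculation finds 44.7 kcal/mol, so that 0.7 kcal/mol lies between the two, inside the margin; with nothing taken off the gap would be 1.8 kcal/mol.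

How often such an estimate holds was counted on some computed cases of the class; for further cases it may hold less often.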